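A: In `C[C@](c1nc2ccccc2s1)(c1ccc(Cl)cc1Cl)[OH:3].Cn1cc[n+:8]([C:9](C)=O)c1.CC(C)[C:7](=O)[O-:4]>>C[C@](c1nc2ccccc2s1)(c1ccc(Cl)cc1Cl)[O:3][C:9](C)=O.CC(C)[C:7](=O)[OH:4].Cn1cc[n:8]c1`, O3 is the hydroxyl oxygen on a tertiary carbon that bears a methyl group, a benzothiazole ring and a dichlorophenyl ring. C9 is the carbonyl carbon of the acetyl group, carrying a methyl group and bonded to N8 of the methylimidazolium ring. O4 is a carboxylate oxygen of the isobutyrate, on C7.

B: Which bonds have to change?

A: O3-C9 and H3-O4 form, while C9-N8 and O3-H3 break.

B: What kind of step is that?

A: What happens here is an acyl transfer from an acyl imidazolium ion to an alcohol, with a carboxylate taking the proton.

B: What could one foresee from the drawing alone?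

A: The forecaster saw the drawings, the bonds that change, the method and what was asked, and no number. The forecaster pictured a tightly bound ion pair in the gas phase. It reasoned that rearranging that charge should cost energy. It also thought that the strong electrophile and the neutralisation of charge should help. The forecaster judged that the groups on the carbinol carbon should impede approach to C9. Those groups were thought to lower the nucleophilicity of O3 and to make the hydroxyl group more acidic. From that balance it inferred a value for the barrier.

B: And the proton?

A: The forecaster reasoned that the alcohol should be a weak nucleophile until substantially deprotonated. It thought that the carboxylate should be a strong base in the gas phase. It concluded that the proton should sit close to O4 at the saddle point, with O3 alkoxide-like and the O3-H3 bond stretched.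

B: What does the transition state look like?

A: The optimised structure has 1.80 Å for O3-C9 and 1.03 Å for H3-O4 and 1.55 Å for C9-N8 and 1.53 Å for O3-H3 in the transition state.

B: How does the proton compare?

A: The guess of 1.09 Å for H3-O4 came out 0.06 Å too long. The guess of 1.38 Å for O3-H3 came out 0.15 Å too short. For comparison, the reactant has O3-H3 of length 1.01 Å at the start of the path, and the product has H3-O4 at 0.98 Å at the product end.

B: And the two bonds at C9?

A: The reactant shows C9-N8 of length 1.45 Å at the reactant end, and the product shows O3-C9 of length 1.38 Å at the path's end.

B: What do the bond orders add?

A: First the definition: the Wiberg bond orders stem from GFN2-xTB. The transferring proton shows a bond order of 0.71 for H3-O4 in the transition structure and a bond order of 0.12 for O3-H3. Around C9 the saddle point has a bond order of 0.48 for O3-C9 and a bond order of 0.77 for C9-N8. On the carboxylate it has a bond order of 1.24 for C7-O4.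

B: What is the barrier?

A: For the energies, gas-phase electronic energy is meant, measured from the starting minimum; in that minimum the molecules form a single complex. The neural network potential OrbMol v2 produced the energies and coordinates. The potential was trained to match ωB97M-V with def2-TZVPD. A small network trained on similar steps at the potential's target DFT level corrected the electronic energies. The calculation returns a barrier that comes to 11.6 kcal/mol. The blind guess of 14.0 kcal/mol for the barrier lay 2.4 kcal/mol too high. The start is one located arrangement of the partners, in one conformer, which need not be the lowest.

B: And where does the step finish?

A: The balance of the step is a -7.5 kcal/mol reaction energy between the two end minima, the products lying together as one complex. Zero-point energy is missing from the electronic energies, while a hydrogen moves in this step. The path ends with the imidazole off the carbon, and a shallow adduct in between cannot be ruled out at the reference level.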